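What could a forecaster see here, and what could it not? It had the structures, the bonds that change, the level and the medium, and it had no number at all. The step drawn is `C[c:8]1[cH:6][cH:3]oc(=O)[cH:7]1.FC(F)(F)[C:5]#[CH:4]>>C[C:8]1=[CH:6][C@H:3]2OC(=O)[C@@H:7]1[C:5](C(F)(F)F)=[CH:4]2`. The step drawn here, read from left to right, is a Diels-Alder reaction of a 2-pyrone with an alkyne. Partner A is `C[c:8]1[cH:6][cH:3]oc(=O)[cH:7]1`, which bears C3, C6, C7 and C8, and partner B is `[CH:4]#[C:5]C(F)(F)F`, which bears C4 and C5.

Start with what the drawing settles. Partner A is a ring of six atoms. C3 carries the ring oxygen, C7 stands next to the carbonyl carbon, and C8 bears the methyl group. In partner B, C5 bears the trifluoromethyl group and C4 bears a hydrogen. Two bonds form, C7-C5 and C3-C4. In the product the ring oxygen and the carbonyl carbon make a bridge between C3 and C7, and double bonds join C8 to C6 and C5 to C4.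

The drawing gives no height for the barrier, so the forecaster had to reason toward one. The forecaster reasoned that the lactone carbonyl would pull density out of the ring of partner A. It expected only a weak push from the methyl group on C8. The trifluoromethyl group should lower the orbitals of partner B. The forecaster judged the gap between the partners to be middling. It argued that partner B would have to bend out of its linear shape. Loss of delocalization in the ring should add to the cost. The forecaster concluded that these costs should come to one figure for the barrier.

The two new bonds called for a second line of thought. The forecaster mistook C7 for the more electrophilic end of the diene, which in this pyrone is C3. It reasoned that C4 would be the more reactive end of partner B. The forecaster expected C3-C4 to be slightly shorter and more advanced than C7-C5. The forecaster reasoned that much reorganization would already be paid for at the saddle point. It concluded that the transition state would be central.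

Now to what needs checking, beginning with the path itself. Is there one saddle point between the two sides? The optimised structure has a single imaginary frequency of 476i cm-1, and the path runs in one stage.

Next come the energies, and their terms need fixing: barriers are counted from the separated molecules; unless something else is named they are given in electronic energy, in the gas phase, at ωB97M-V/def2-TZVP//B3LYP-D3(BJ)/def2-SVP. The whole step comes with a reaction energy of -45.9 kcal/mol in electronic energy between the separate, relaxed molecules of the two sides at ωB97M-V/def2-TZVP//B3LYP-D3(BJ)/def2-SVP in the gas phase. What does reaching the saddle point cost each molecule? Partner A carries an electronic distortion energy of partner A of 17.8 kcal/mol at B3LYP-D3(BJ)/def2-SVP in the gas phase. Partner B carries an electronic distortion energy of partner B of 13.5 kcal/mol at B3LYP-D3(BJ)/def2-SVP in the gas phase. Against these stands an electronic interaction energy of -15.6 kcal/mol between the two distorted partners at the transition state at B3LYP-D3(BJ)/def2-SVP in the gas phase.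

How high, then, is the climb? A first answer is a barrier in electronic energy above the separated molecules at B3LYP-D3(BJ)/def2-SVP in the gas phase that comes to 15.6 kcal/mol. The answer to judge by is a barrier in electronic energy above the separated molecules at ωB97M-V/def2-TZVP//B3LYP-D3(BJ)/def2-SVP in the gas phase that comes to 20.7 kcal/mol. The blind forecast of 26.0 kcal/mol for the barrier in electronic energy above the separated molecules at ωB97M-V/def2-TZVP//B3LYP-D3(BJ)/def2-SVP in the gas phase lies 5.3 kcal/mol over the calculated value.

Where do the new bonds stand at that point? Take the bond from C7 to C5, where the optimised structure has C7-C5 measuring 2.25 Å at the transition state. The forecast of 2.32 Å for C7-C5 is 0.07 Å longer than the calculated value and counts as a hit. The partner bond shows C3-C4 measuring 2.25 Å. The forecast of 2.22 Å for C3-C4 is 0.03 Å shorter than the calculated value and counts as a hit. For scale, the finished bonds have C7-C5 measuring 1.52 Å at the product end of the path and C3-C4 measuring 1.52 Å.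

How much bonding is present at the saddle point? A convention is needed here: bond orders are Wiberg bond orders in the IAO basis and charges are IAO charges, at B3LYP-D3(BJ)/def2-SVP. The saddle point has a C7-C5 bond order of 0.30 at the transition state and a C3-C4 bond order of 0.32. The ring of partner A shows a C8-C6 bond order of 1.41, a C7-C8 bond order of 1.37 and a C6-C3 bond order of 1.40. Partner B keeps a C5-C4 bond order of 2.47.

What does the motion across the saddle point involve? C7-C5 makes up 45% of the stretching of the two forming bonds in the imaginary mode, and C3-C4 makes up 55% of the stretching of the two forming bonds in the imaginary mode.

How much of the way has been covered? C7-C5 has covered 31% of the way to its product bond order at the transition state, and C3-C4 has covered 32% of the way to its product bond order. The two forming bonds have made 31% of their change in bond order on average. The blind forecast that the transition state would be central does not hold: the saddle point is early.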